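Two molecules stand on the left of `N#C/[CH:2]=[CH:9]/[CH:4]=[CH2:5].c1coc([C:3](c2ccco2)=[S:8])c1>>N#C[C@H:2]1[CH:9]=[CH:4][CH2:5][S:8][C:3]1(c1ccco1)c1ccco1`. C2 carries the cyano group and sits at one end of the diene chain of C2, C9, C4 and C5. C5, at the other end, is a methylene end. In the partner, C3 carries two furan rings and a double bond to S8.

As drawn, from left to right, this step is a hetero-Diels-Alder reaction of a diene with a thiocarbonyl compound.

Reading the two sides against each other, C2-C3 and C5-S8 are the two new bonds, and they close a six-membered ring of C2, C9, C4, C5, S8 and C3. C3-S8 drops to a single bond. C2-C9 drops to a single bond. C4-C5 drops to a single bond. C9-C4 rises to a double bond. The cyano group stays on C2, and both furan rings stay on C3.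

The saddle point between the two sides and the minima on both of them were optimised at B3LYP-D3(BJ)/def2-SVP, and every further level below is a single point on those geometries. How high is that saddle point? By how much does its height differ from level to level? And what separates the two sides themselves?

Unless something else is named, an energy here is an electronic energy at B3LYP-D3(BJ)/def2-SVP in the gas phase and a barrier is counted from the separated molecules. On this footing the calculation has a barrier that comes to 3.4 kcal/mol above the separated molecules, in electronic energy at B3LYP-D3(BJ)/def2-SVP in the gas phase.

What do the other levels give for the same saddle point? The first single point brings a barrier that comes to 18.4 kcal/mol above the separated molecules, in electronic energy at B3LYP/def2-SVP//B3LYP-D3(BJ)/def2-SVP in the gas phase. A change of basis set brings a barrier that comes to 6.8 kcal/mol above the separated molecules, in electronic energy at B3LYP-D3(BJ)/def2-TZVP//B3LYP-D3(BJ)/def2-SVP in the gas phase. A change of name on that basis set brings a barrier that comes to 2.2 kcal/mol above the separated molecules, in electronic energy at PBE0-D3(BJ)/def2-TZVP//B3LYP-D3(BJ)/def2-SVP in the gas phase.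

Now the two ends of the step. Between them the calculation has a reaction energy of -21.2 kcal/mol between the separate, relaxed molecules of the two sides, in electronic energy at B3LYP-D3(BJ)/def2-SVP in the gas phase. The first single point brings a reaction energy of -8.0 kcal/mol between the separate, relaxed molecules of the two sides, in electronic energy at B3LYP/def2-SVP//B3LYP-D3(BJ)/def2-SVP in the gas phase. The next one brings a reaction energy of -15.6 kcal/mol between the separate, relaxed molecules of the two sides, in electronic energy at B3LYP-D3(BJ)/def2-TZVP//B3LYP-D3(BJ)/def2-SVP in the gas phase. The third brings a reaction energy of -26.4 kcal/mol between the separate, relaxed molecules of the two sides, in electronic energy at PBE0-D3(BJ)/def2-TZVP//B3LYP-D3(BJ)/def2-SVP in the gas phase.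

How large is each difference from the geometry's own level, for the barrier? Taking the levels in the same order, in electronic energy in the gas phase, the change from B3LYP-D3(BJ)/def2-SVP to B3LYP/def2-SVP//B3LYP-D3(BJ)/def2-SVP raises the barrier, counted from the separated molecules, by 15.0 kcal/mol. Next, in electronic energy in the gas phase, the change from B3LYP-D3(BJ)/def2-SVP to B3LYP-D3(BJ)/def2-TZVP//B3LYP-D3(BJ)/def2-SVP raises the barrier, counted from the separated molecules, by 3.4 kcal/mol. Finally, in electronic energy in the gas phase, the change from B3LYP-D3(BJ)/def2-SVP to PBE0-D3(BJ)/def2-TZVP//B3LYP-D3(BJ)/def2-SVP lowers the barrier, counted from the separated molecules, by 1.2 kcal/mol.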